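`[CH2:1]=[NH+:2][CH2-:5].CC(C)C[CH:3]=[CH2:6]`

The bonds to be made and broken lie among C1, N2, C3, C5 and C6 of this drawing: `[CH2:1]=[NH+:2][CH2-:5].CC(C)C[CH:3]=[CH2:6]>>CC(C)C[C@H:3]1[CH2:5][NH:2][CH2:1][CH2:6]1`. The step drawn here, read from left to right, is a 1,3-dipolar cycloaddition of an azomethine ylide to an alkene. Two bonds have to be made: C1-C6 and C5-C3. No bond is drawn as lost outright; C1-N2 drops to a single bond, and C6-C3 drops to a single bond. On the left stands the ylide `[CH2:1]=[NH+:2][CH2-:5]`. Its C1 is a methylene end with a double bond to N2, N2 carries the formal plus charge and one hydrogen, and C5 is a methylene end with the formal minus charge. Its partner is the terminal alkene `[CH2:6]=[CH:3]CC(C)C`, in which C6 is the methylene end and C3 carries an isobutyl group. That isobutyl group is the one substituent at the reacting atoms; C1, C5 and C6 bear hydrogens alone. On the right stands a single neutral molecule, the pyrrolidine `CC(C)C[C@@H:3]1[CH2:6][CH2:1][NH:2][CH2:5]1`, with a five-membered ring of four carbons and N2, and no formal charges. Its C3 is a stereocentre, drawn with one configuration. In this class two molecules become one; energies, geometries and harmonic frequencies alike come from B3LYP-D3(BJ)/def2-SVP, gas phase; both reaction energies are differences between the separate, relaxed molecules of the two sides, product side less reactant side. This step has an electronic reaction energy of -65.3 kcal/mol; with zero-point energy it stands at -58.7 kcal/mol: a correction of +6.6 kcal/mol. Joining two molecules into one turns part of their free motion into vibrations; each vibration holds zero-point energy even at absolute zero, and the product side carries more of that energy. Over 22,029 computed steps of every class in which two molecules become one (up to 28 non-hydrogen atoms), +4.5 kcal/mol is the median correction, and from +3.4 kcal/mol to +5.6 kcal/mol lie four in five; a step of an unknown class can go by this: add 4.5 kcal/mol to its electronic reaction energy, give or take 1.1 kcal/mol. That margin comes from the classes counted, most of them cycloadditions, and holds less often outside them. Set apart as this class, 449 counted steps show a median correction of +5.2 kcal/mol, with +4.6 kcal/mol to +6.3 kcal/mol for four in five; the step told here stands over that range. The reaction energy with zero-point energy of a further step of this class is estimated by its electronic reaction energy plus 5.2 kcal/mol, the margin being 1.1 kcal/mol, as far as that range reaches from the median; both margins are on the correction between the two kinds of energy, neither on the level's own error. For this step the count of molecules alone leads to -60.8 kcal/mol, the calculation to -58.7 kcal/mol: a gap of 2.1 kcal/mol, outside the count's margin of 1.1 kcal/mol. Worked with the class's median, -65.3 kcal/mol plus 5.2 kcal/mol comes to -60.1 kcal/mol, 1.4 kcal/mol from the computed -58.7 kcal/mol, outside the class's margin of 1.1 kcal/mol; on this step the class's rule is the closer of the two.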